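Let's start with the bonds that have to be made and broken in this reaction: `[CH2:6]=[CH:2][CH:1]=[CH2:3].C/[N:5]=[CH:4]/c1cccc(F)c1>>C[N:5]1[CH2:3][CH:1]=[CH:2][CH2:6][C@@H:4]1c1cccc(F)c1`. Can you find them? C6 and C3 are the two ends of the four-carbon chain, and C4 and N5 are the two atoms of the carbon-nitrogen double bond. C6-C4 forms and C3-N5 forms, and those are the two new bonds. And the double bonds of the two molecules? C4-N5 drops to a single bond, C6-C2 drops to a single bond and C1-C3 drops to a single bond, while C2-C1 rises to a double bond. The methyl group stays on N5 and the fluorophenyl ring stays on C4. As drawn, from left to right, this step is a hetero-Diels-Alder reaction of a diene with a heterodienophile.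

Where do you meet the barrier? At the saddle point, where the reacting atoms form a ring of six atoms and the shape is endo. The calculation located that saddle point and the minima on both sides at B3LYP-D3(BJ)/def2-SVP, and every other level here is a single point on those geometries. What does the barrier come to at the geometry's own level? What do the other levels make of it? The level is B3LYP-D3(BJ)/def2-SVP in the gas phase, the energies are given in electronic energy and a barrier is counted from the separated molecules, unless something else is named.

For the geometry's own level, the calculation gives an 18.7 kcal/mol barrier above the separated molecules, in electronic energy at B3LYP-D3(BJ)/def2-SVP in the gas phase. A single point on those geometries brings a 19.8 kcal/mol barrier above the separated molecules, in electronic energy at B3LYP-D3(BJ)/6-31G(d)//B3LYP-D3(BJ)/def2-SVP in the gas phase. One more single point brings a 22.8 kcal/mol barrier above the separated molecules, in electronic energy at B3LYP-D3(BJ)/def2-TZVP//B3LYP-D3(BJ)/def2-SVP in the gas phase.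

Now the reaction energies. The geometry's own level has a -30.3 kcal/mol reaction energy between the separate, relaxed molecules of the two sides, in electronic energy at B3LYP-D3(BJ)/def2-SVP in the gas phase. Next stands a -29.2 kcal/mol reaction energy between the separate, relaxed molecules of the two sides, in electronic energy at B3LYP-D3(BJ)/6-31G(d)//B3LYP-D3(BJ)/def2-SVP in the gas phase. Then comes a -22.9 kcal/mol reaction energy between the separate, relaxed molecules of the two sides, in electronic energy at B3LYP-D3(BJ)/def2-TZVP//B3LYP-D3(BJ)/def2-SVP in the gas phase.

How large are the shifts in the barrier, level by level? Take the single points in the same order. With B3LYP-D3(BJ)/def2-SVP as the reference, B3LYP-D3(BJ)/6-31G(d)//B3LYP-D3(BJ)/def2-SVP gives a barrier, counted from the separated molecules, that is 1.1 kcal/mol higher, in electronic energy in the gas phase. Now the last level: with B3LYP-D3(BJ)/def2-SVP as the reference, B3LYP-D3(BJ)/def2-TZVP//B3LYP-D3(BJ)/def2-SVP gives a barrier, counted from the separated molecules, that is 4.1 kcal/mol higher, in electronic energy in the gas phase. Outside that comparison, ωB97M-V/def2-TZVP, which benchmarks usually find more accurate, gives this step a barrier of 25.6 kcal/mol and a reaction energy of -32.0 kcal/mol on the same geometries.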